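The bonds that have to be broken in `COC(=O)C[n:9]1[n:6][c:5](-c2ccccc2)[o:3][c:8]1=O>>COC(=O)C[N-:9][N+:6]#[C:5]c1ccccc1.O=[C:8]=[O:3]` are C5-O3 and N9-C8, and no atom takes a new bonding partner. As drawn, from left to right, this step is a loss of carbon dioxide from a 1,3,4-oxadiazol-2(3H)-one to a nitrile imine.

The reactant is a single five-membered ring with two substituents and one exocyclic oxygen. Its ring runs N9, N6, C5, O3, C8 and back to N9. The two nitrogens are neighbours, and O3 stands between the two ring carbons, C5 and C8. N9 carries the side chain, a methylene group leading to a methyl ester, and the ester group takes no part in the bonds that change. C5 carries the phenyl group and is joined to N6 by a bond drawn as double. C8 carries the carbonyl oxygen, so this carbon is bonded to three heteroatoms: N9, O3 and that oxygen. N6 and O3 bear nothing beyond their two ring neighbours.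

C5-O3 and N9-C8 are both ring bonds, and they share no atom. Breaking the two divides the ring into two parts: O3 and C8 with its carbonyl oxygen, and the chain N9, N6, C5 with its substituents. In the first part, C8-O3 rises to a double bond, which gives carbon dioxide. In the second, C5-N6 rises to a triple bond; N6 now bears a formal positive charge and N9 a formal negative charge.

Electronic energies in the gas phase, barriers from the reactant at its lowest located minimum; both levels on geometries from B3LYP-D3(BJ)/def2-SVP. At B3LYP-D3(BJ)/def2-SVP this step's barrier is 52.8 kcal/mol, at ωB97M-V/def2-TZVP 57.9 kcal/mol: a move by +5.1 kcal/mol. The class's own record, 35 steps computed alike: a median move of +5.6 kcal/mol, eight of ten from +5.1 kcal/mol to +6.7 kcal/mol: this step lies at the lower edge of that span. In eight of ten or more of these steps the class's median, added to the barrier at B3LYP-D3(BJ)/def2-SVP, gave the barrier at ωB97M-V/def2-TZVP to within 1.1 kcal/mol: on a next step of the class computed alike allow for that much. Held against this step: the sum, 58.4 kcal/mol, lies 0.5 kcal/mol from the barrier at ωB97M-V/def2-TZVP, 57.9 kcal/mol: inside the allowance.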